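Which groups sit on the reacting atoms? The drawing carries the answer: `O=[N+]([O-])c1cccc(-c2cccc(-[c:1]3[o:7][c:4](=O)[s:6][n:3]3)c2)c1>>O=[C:4]=[O:7].O=[N+]([O-])c1cccc(-c2cccc([C:1]#[N+:3][S-:6])c2)c1`.

As drawn, from left to right, this step is a loss of carbon dioxide from a 1,3,4-oxathiazol-2-one to a nitrile sulfide.

What does the reactant hold? It has a five-membered ring made of two carbons, one oxygen, one sulfur and one nitrogen. Within the ring, C1 is bonded to O7 and N3, C4 is bonded to O7 and S6, and S6 is bonded to N3. None of these ring atoms carries hydrogen. C4 bears a double-bonded oxygen outside the ring.

What stands on C1? An aryl group: C1 is attached to a benzene ring, and meta to C1 on that ring a second benzene ring is joined. This second ring has a nitro group meta to the link between the two rings. Apart from the nitro group, the reactant carries no formal charges.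

What stands on the product side? Two separate molecules are drawn. One is carbon dioxide, in which C4 is double-bonded to O7 and to the oxygen it already bore. The other is the nitrile sulfide, an open chain of C1, N3 and S6 on the aryl group, with a positive formal charge on N3 and a negative one on S6.

Which bonds differ between the two sides? C1-O7 breaks, and S6-C4 breaks. Each ring carbon thereby gives up one ring bond. No bond joins two atoms that were unbonded in the reactant. C4-O7 rises to a double bond, and C1-N3 is a triple bond on the product side.

Both levels are run on one set of geometries, from B3LYP-D3(BJ)/def2-SVP; a reaction energy is the difference between the separate, relaxed molecules of the two sides; the energies are electronic, in the gas phase. The reaction energy of this step is 17.7 kcal/mol at M06-2X/def2-TZVP, 22.3 kcal/mol at ωB97M-V/def2-TZVP: a shift of +4.6 kcal/mol. In this class, with 261 steps counted, shifts run from +4.4 kcal/mol to +5.0 kcal/mol in eight cases of ten, with a median of +4.7 kcal/mol; this step, one of those counted, lies inside that span. On a further step of the class, the reaction energy at ωB97M-V/def2-TZVP is estimated as the one at M06-2X/def2-TZVP plus 4.7 kcal/mol, give or take 0.3 kcal/mol (how far that span reaches from its median); such a margin covers the move from one level to the other and says nothing of the error left at the second. For this step the rule yields 17.7 kcal/mol plus 4.7 kcal/mol, that is 22.4 kcal/mol, where ωB97M-V/def2-TZVP gives 22.3 kcal/mol, 0.1 kcal/mol away, inside the margin.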